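Look at the two reactants as drawn before you think about any energy. The hydrogen member is `[H]/N=[CH:4]/[O:6][CH:7]=[C:3](C)C`, and the amino member is `[H]/N=[C:4](\N)[O:6][CH:7]=[C:3](C)C`. In both, C4 is an imine carbon joined to O6, O6 is joined to C7, and C7 is doubly bonded to C3, which bears two methyl groups. What has to happen? C4-O6 breaks and C3-C4 forms, giving `[H]/N=[CH:4]/[C:3](C)(C)[CH:7]=[O:6]` and `[H]/N=[C:4](\N)[C:3](C)(C)[CH:7]=[O:6]`. The reacting atoms make a ring of four atoms at the transition state. Where does the one change sit? Directly on C4, the atom that gives up one bond and takes on another: a hydrogen there in one case, an amino group in the other.

What would you expect from that? The forecaster pictured C4 leaving the oxygen as something close to a cation, and it reasoned that the rest of the ring would carry the matching negative charge. The forecaster argued that a second nitrogen on C4 should spread that positive charge better than one nitrogen alone. It thought the opposing effects of the amino group would weigh less. The forecaster therefore expected the amino member to have the lower barrier by a clear margin.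

A word on convention: what follows is electronic energy at ωB97M-V/def2-TZVP on geometries from B3LYP-D3(BJ)/def2-SVP in the gas phase wherever nothing else is named, with each barrier counted from the minimum at the reactant end of the path. On the ordering of the pair, the blind forecast that the amino member would have the lower barrier does not hold: the barrier in electronic energy above the minimum at the reactant end of the path at ωB97M-V/def2-TZVP//B3LYP-D3(BJ)/def2-SVP in the gas phase for the amino member, 76.3 kcal/mol, is higher than that for the hydrogen member, 69.4 kcal/mol. As for the size of the gap, the blind forecast of 8.0 kcal/mol for the gap by which the amino member would lie below the other, both barriers taken in electronic energy above the minimum at the reactant end of the path at ωB97M-V/def2-TZVP//B3LYP-D3(BJ)/def2-SVP in the gas phase, came out 14.9 kcal/mol too large. Set side by side, the barrier in electronic energy above the minimum at the reactant end of the path at ωB97M-V/def2-TZVP//B3LYP-D3(BJ)/def2-SVP in the gas phase of the amino member lies 6.9 kcal/mol above that of the hydrogen member.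

Now go to the two transition states, and note that bond orders are Wiberg bond orders in the IAO basis and charges are IAO charges, at B3LYP-D3(BJ)/def2-SVP. The amino group stands on C4. Which bond do you ask about at the start? The one that breaks: the share of its change in bond order that C4-O6 has made at the transition state of the hydrogen member, 71%, and that at the transition state of the amino member, 73%, are about the same. For the new bond, the share of its change in bond order that C3-C4 has made at the transition state of the hydrogen member, 15%, and the share of its change in bond order that C4-C3 has made at the transition state of the amino member, 10%, are about the same. Within each member you find that C4-O6 is further along than C3-C4 at the transition state of the hydrogen member, and at the transition state of the amino member, C4-C3 is less advanced than C4-O6. On where the saddle point lies along the path, the transition state is central in both members.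

How is the charge distributed over the ring? At the migrating carbon, the charge on C4 at the transition state of the amino member, 0.40 e, is more positive than that at the transition state of the hydrogen member, 0.18 e. At the carbon that receives it, the charge on C3 at the transition state of the hydrogen member, 0.05 e, and that at the transition state of the amino member, 0.05 e, are about the same. At the oxygen, the charge on O6 at the transition state of the hydrogen member, -0.51 e, is more positive than that at the transition state of the amino member, -0.55 e. And where does the step end? In the calculation, the reaction energy in electronic energy between the minima at the two ends of the path at ωB97M-V/def2-TZVP//B3LYP-D3(BJ)/def2-SVP in the gas phase for the hydrogen member, -4.7 kcal/mol, is higher than that for the amino member, -6.3 kcal/mol.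

Which charge at the transition state goes with the barrier in this pair?

In this pair the lower barrier in electronic energy above the minimum at the reactant end of the path at ωB97M-V/def2-TZVP//B3LYP-D3(BJ)/def2-SVP in the gas phase goes with the less negative charge on O6 at the transition state.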